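How high is the barrier for this step? I start from the drawing. `[CuH:4]<-1(<-[CH:1](Cn2c(c3[nH]c(nc3n(c2=O)CCCC)Cc2ccccc2)=O)=[CH2:2]1)<-[C]1N(C=CN1c1c(C)cc(C)cc1C)c1c(cc(C)cc1C)C>>[Cu:4]([CH2:2][CH2:1]Cn1c(=O)n(c2nc([nH]c2c1=O)Cc1ccccc1)CCCC)<-[C]1N(C=CN1c1c(cc(C)cc1C)C)c1c(C)cc(C)cc1C`. In kind, the step is an insertion of an alkene into a copper-hydrogen bond that leaves copper on the end carbon. First, the metal. At the start Cu4 holds a dimesityl imidazolylidene carbene. The carbene carbon sits between ring nitrogens, and each of those nitrogens bears a trimethylphenyl ring. Cu4 also carries the hydrogen H4 and the alkene C1-C2, held side-on. C2 is a terminal methylene carbon. C1 bears one hydrogen and a methylene group, and that methylene group leads to a ring nitrogen of a fused ring system. The ring system carries a butyl group, a benzyl group and carbonyl groups, and one of its ring nitrogens bears a hydrogen. Now the atoms that move. As the drawing has it, C1-H4 forms while Cu4-H4 and Cu4-C1 break. In the end drawing C2 is bonded to Cu4, C1 carries the former H4, and the carbene stays on Cu4. I pause to set my footing before I read any values. The neural network potential OrbMol v2 gave energies and geometries; the potential was trained to reproduce ωB97M-V/def2-TZVPD, and a small network, taught at that level on copper hydride insertions that leave copper on the inner carbon and on like steps at other metals, but on none that leave copper on the end carbon, corrected both geometries and energies. Now I put my open questions to the drawing. Does it settle which way the hydrogen adds? The direction of addition was set by the drawing and not found by the calculation, and the direction with Cu4 on C1 is not part of this account. Did any other site of the molecule get a turn? No other reactive group of the molecule was tried. This is a single step of the cycle, from a complex taken as already formed. Which spin state do I work in? All three points were computed with paired spins, as a singlet. Now I follow the shape, with my eye on the metal and the alkene. At the outset Cu4-H4 is 1.58 Å, at the top 1.62 Å, and Cu4-C1 runs from 2.05 Å at the outset to 2.03 Å at the top. At the top C1-H4 comes to 1.57 Å. C1-C2 moves from 1.38 Å at the outset to 1.45 Å at the top. What about the finish? No bond lengths are quoted for the end, as too few were checked. Now I turn to the energies. The measure is gas-phase electronic energy, from the starting minimum. I find a 15.3 kcal/mol barrier. One initial conformer lies behind the barrier. The step ends 15.0 kcal/mol below its start. The same profile gives 30.3 kcal/mol for the reverse step. One last note goes beside these values. The electronic energies hold no zero-point energy, and a hydrogen moves in this step.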